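Bonds to make and break, read from `COC(=O)[C:10]1=[CH:5][CH:1]=[CH:3][CH2:8][S:6](=O)(=O)[CH2:4]1>>COC(=O)[C:10](/[CH:5]=[CH:1]\[CH:3]=[CH2:8])=[CH2:4].O=[S:6]=O`: C8-S6 and C4-S6 break, and the drawing forms no new bond between atoms that were unbonded.

The step drawn here, read from left to right, is a cheletropic loss of sulfur dioxide from a 2,7-dihydrothiepine 1,1-dioxide to a hexa-1,3,5-triene whose middle double bond is cis along the chain.

Reactant first. It is a seven-membered ring of six carbons and one sulfur, walked as S6, C4, C10, C5, C1, C3, C8 and back to S6. S6 is a sulfone sulfur: it has two doubly bonded oxygens, and its only carbon neighbours are C4 and C8, both methylene carbons. C10 carries the methyl ester group, joined through the carbonyl carbon, and has a double bond to C5. C5, C1 and C3 bear one hydrogen each. C3-C1 is the ring's other double bond, and C1-C5 is the single bond between the two alkene units.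

Along the carbon chain, C10-C4, C1-C5 and C8-C3 each rise to a double bond, while C5-C10 and C3-C1 each drop to a single bond. S6 leaves with its two oxygens as sulfur dioxide. New in the product is an open chain of six carbons: C4 and C8 are terminal methylene ends, and C10 bears the ester group beside the C10-C4 double bond.

In this class one molecule passes through the saddle point; level, geometries and harmonic frequencies: B3LYP-D3(BJ)/def2-SVP; an ideal gas, 298.15 K, 1 atm; barriers count from the reactant at its lowest located minimum. Three terms lead from the electronic barrier to the free energy of activation: zero-point energy, thermal enthalpy, and minus the temperature times the entropy, each as a change. -4.0 kcal/mol: that is the correction of this step, whose barrier is 21.0 kcal/mol in electronic energy and 17.0 kcal/mol in free energy. The entropy term alone comes to -1.8 kcal/mol: a single molecule keeps its translation and nearly all its rotation on the way to the saddle point. Counted over 109 of the class's steps, the correction has a median of -4.0 kcal/mol; the middle four fifths reach from -4.7 kcal/mol to -3.1 kcal/mol; the step told here lies inside that range. With 4.0 kcal/mol taken off, the electronic barrier met the barrier in free energy within 0.9 kcal/mol in at least four of five counted steps; the same serves for a further step of the class. Here: 17.0 kcal/mol with the median correction, 17.0 kcal/mol by the calculation: 0.0 kcal/mol apart, inside the margin.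

How often such an estimate holds was counted on some computed cases of the class; for further cases it may hold less often.

On the same geometries the more reliable ωB97M-V/def2-TZVP gives this step an electronic barrier of 37.7 kcal/mol.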